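`CC(=O)[CH:2]=[N+:5]=[N-:7].CCS[CH:4]=[CH2:3]`

What barrier does this step have at each level of theory used, and how far does each value stand from the value at the level on which the geometry was found?

The ring in which the bonds change at the saddle point has five atoms, C2, N5, N7, C4 and C3, and all of them carry their labels in the reaction as drawn: `CC(=O)[CH:2]=[N+:5]=[N-:7].CCS[CH:4]=[CH2:3]>>CCS[C@H:4]1[N:7]=[N:5][C@@H:2](C(C)=O)[CH2:3]1`. The step drawn here, read from left to right, is a 1,3-dipolar cycloaddition of a diazo compound to an alkene.

Two bonds form, C2-C3 and N7-C4. The terminal nitrogen N7 bonds to C4, the alkene carbon that bears the sulfur, and C2, which carries the carbonyl group, bonds to the methylene end C3. In the product C2-N5 drops to a single bond, and C3-C4 drops to a single bond.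

The saddle point and the minima on both sides were optimised at B3LYP-D3(BJ)/def2-SVP, and every other level is a single point on those geometries. How high is the saddle point at each level, and how far does each barrier stand from the barrier at the level of the geometry?

What follows is electronic energy at B3LYP-D3(BJ)/def2-SVP in the gas phase, with each barrier counted from the separated molecules, wherever nothing else is named.

On that footing the calculation puts the step at a barrier of 13.2 kcal/mol at B3LYP-D3(BJ)/def2-SVP in the gas phase, in electronic energy, above the separated molecules. A single point on the same geometries yields a barrier of 20.6 kcal/mol at B3LYP/6-31G(d)//B3LYP-D3(BJ)/def2-SVP in the gas phase, in electronic energy, above the separated molecules. The next level uses the same basis set with another name in front of it. It yields a barrier of 15.6 kcal/mol at M06-2X/6-31G(d)//B3LYP-D3(BJ)/def2-SVP in the gas phase, in electronic energy, above the separated molecules.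

Two levels in the series carry the same name and differ in basis set. The one with the basis set of the geometry gives a barrier of 12.5 kcal/mol at PBE0-D3(BJ)/def2-SVP//B3LYP-D3(BJ)/def2-SVP in the gas phase, in electronic energy, above the separated molecules. Its partner gives a barrier of 15.5 kcal/mol at PBE0-D3(BJ)/def2-TZVP//B3LYP-D3(BJ)/def2-SVP in the gas phase, in electronic energy, above the separated molecules. The series closes with a barrier of 18.0 kcal/mol at ωB97M-V/def2-TZVP//B3LYP-D3(BJ)/def2-SVP in the gas phase, in electronic energy, above the separated molecules.

Now the two ends of the step, the separate starting molecules and the product `CCS[C@@H]1C[C@H](C(C)=O)N=N1`. The computed value at the level of the geometry is a reaction energy of -27.5 kcal/mol at B3LYP-D3(BJ)/def2-SVP in the gas phase, in electronic energy, between the separate, relaxed molecules of the two sides. The single points, in the same order, begin with a reaction energy of -23.7 kcal/mol at B3LYP/6-31G(d)//B3LYP-D3(BJ)/def2-SVP in the gas phase, in electronic energy, between the separate, relaxed molecules of the two sides. Next comes a reaction energy of -36.8 kcal/mol at M06-2X/6-31G(d)//B3LYP-D3(BJ)/def2-SVP in the gas phase, in electronic energy, between the separate, relaxed molecules of the two sides. The pair that differs in basis set has a reaction energy of -35.4 kcal/mol at PBE0-D3(BJ)/def2-SVP//B3LYP-D3(BJ)/def2-SVP in the gas phase, in electronic energy, between the separate, relaxed molecules of the two sides, and then a reaction energy of -31.6 kcal/mol at PBE0-D3(BJ)/def2-TZVP//B3LYP-D3(BJ)/def2-SVP in the gas phase, in electronic energy, between the separate, relaxed molecules of the two sides. The series closes with a reaction energy of -32.8 kcal/mol at ωB97M-V/def2-TZVP//B3LYP-D3(BJ)/def2-SVP in the gas phase, in electronic energy, between the separate, relaxed molecules of the two sides.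

What remains is the distance of each barrier from the barrier at the level of the geometry, taken in the same order of levels.

Set against B3LYP-D3(BJ)/def2-SVP, B3LYP/6-31G(d)//B3LYP-D3(BJ)/def2-SVP raises the barrier, counted from the separated molecules, by 7.4 kcal/mol; both barriers are in electronic energy in the gas phase.

For the level with the same basis set, set against B3LYP-D3(BJ)/def2-SVP, M06-2X/6-31G(d)//B3LYP-D3(BJ)/def2-SVP raises the barrier, counted from the separated molecules, by 2.4 kcal/mol; both barriers are in electronic energy in the gas phase.

The pair that differs in basis set comes next. With the basis set of the geometry, set against B3LYP-D3(BJ)/def2-SVP, PBE0-D3(BJ)/def2-SVP//B3LYP-D3(BJ)/def2-SVP moves the barrier, counted from the separated molecules, by 0.7 kcal/mol: the two values count as about the same; both barriers are in electronic energy in the gas phase. With its partner, set against B3LYP-D3(BJ)/def2-SVP, PBE0-D3(BJ)/def2-TZVP//B3LYP-D3(BJ)/def2-SVP raises the barrier, counted from the separated molecules, by 2.3 kcal/mol; both barriers are in electronic energy in the gas phase.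

The series closes on this entry: set against B3LYP-D3(BJ)/def2-SVP, ωB97M-V/def2-TZVP//B3LYP-D3(BJ)/def2-SVP raises the barrier, counted from the separated molecules, by 4.8 kcal/mol; both barriers are in electronic energy in the gas phase.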